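`C1CC[CH2:3][C@@:2](C2OCCO2)([N+:6](=[O:9])[O-:5])C1`

Study notes, straight from the drawing: ring carbon C2 carries a nitro group and a dioxolane ring, and its ring neighbour C3 is a methylene carbon bearing H3. The step as drawn: `C1CC[CH2:3][C@@:2](C2OCCO2)([N+:6](=[O:9])[O-:5])C1>>[O:9]=[N:6][OH:5].C1CC[CH:3]=[C:2](C2OCCO2)C1`. As drawn, from left to right, this step is a five-centre loss of nitrous acid from a nitroalkane.

The reactant, `[O:9]=[N+:6]([O-:5])[C:2]1(C2OCCO2)CCCC[CH2:3]1`, is a cyclohexane with both groups on one carbon. C2 is quaternary, with no hydrogen of its own. In the nitro group, N6 has the formal positive charge and O5 the formal negative charge, while O9 is the doubly bonded oxygen. The product side has two molecules. One is nitrous acid, `[O:9]=[N:6][OH:5]`, which is neutral and has the former H3 on O5. The other is `[CH:3]1=[C:2](C2OCCO2)CCCC1`, a cyclohexene with the dioxolane ring on the alkene carbon C2. H3-O5 is the one new bond. H3-C3 breaks and C2-N6 breaks, and these two lost bonds sit on neighbouring ring carbons, one to hydrogen and one to nitrogen. The oxygen that takes up H3 belongs to the group on C2, the carbon next to the one that gives up H3. C3-C2 rises to a double bond. The formal charges on N6 and O5 are gone on the product side.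

Both reaction energies are differences between the separate, relaxed molecules of the two sides, product side less reactant side; the geometries, the harmonic frequencies and the energies all come from one level, B3LYP-D3(BJ)/def2-SVP in the gas phase; in this class one molecule becomes two; each species counts as an ideal gas at 1 atm, 298.15 K. This step's reaction energy: 27.0 kcal/mol in electronic energy, 9.6 kcal/mol in free energy; the correction is -17.4 kcal/mol. The entropy term alone comes to -14.0 kcal/mol: two molecules move and turn freely where one did, and what was vibration is now free motion; the remaining -3.4 kcal/mol of the correction comes from zero-point energy and thermal enthalpy. Over 8,144 computed steps of every class in which one molecule becomes two (up to 24 non-hydrogen atoms), the middle one of the corrections is -15.1 kcal/mol; four in five stay between -17.1 kcal/mol and -13.3 kcal/mol; so a step of no known class is estimated by its electronic reaction energy less 15.1 kcal/mol, with 2.0 kcal/mol as the margin. That margin comes from the steps counted, most of which lose a small molecule, and does not hold for every class: many steps that split a molecule take off about 18 kcal/mol. In this class by itself 66 steps are counted: a median correction of -16.3 kcal/mol, with four in five from -17.2 kcal/mol to -15.7 kcal/mol; this step's own correction lies under that range. On a further step of the class the estimate of the reaction energy in free energy is its electronic reaction energy less 16.3 kcal/mol, give or take 0.9 kcal/mol, as far as that range reaches from the median; neither margin says how accurate a reaction energy is at this level: each measures the spread of the correction. This step by the coarser rule: 11.9 kcal/mol, against 9.6 kcal/mol from the calculation, a gap of 2.3 kcal/mol, outside that rule's margin of 2.0 kcal/mol. The class's rule yields 27.0 kcal/mol less 16.3 kcal/mol, that is 10.7 kcal/mol, and leaves 1.1 kcal/mol to the computed 9.6 kcal/mol: outside the class's margin of 0.9 kcal/mol; of the two the class's rule lands nearer.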